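`COC(=O)[C:7]#[N+:9][N-:1]C.O=[N+]([O-])c1ccc([N:3]=[C:4]=O)cc1`

Look at the ring of five reacting atoms at the saddle point of this step, C7, N9, N1, C4 and N3, and keep the drawing in front of you: `COC(=O)[C:7]#[N+:9][N-:1]C.O=[N+]([O-])c1ccc([N:3]=[C:4]=O)cc1>>COC(=O)[c:7]1[n:9][n:1](C)[c:4](=O)[n:3]1-c1ccc([N+](=O)[O-])cc1`. The step drawn here, read from left to right, is a 1,3-dipolar cycloaddition of a nitrile imine to an isocyanate.

What can you read off the structures? On the left, C7 carries the ester group and is triple-bonded to N9, N9 is bonded to N1, and N1 carries a methyl group. In the partner, N3 carries the nitrophenyl ring and is double-bonded to C4, and C4 also holds an oxygen. Two bonds form: C7-N3 and N1-C4. N3-C4 drops to a single bond, and C7-N9 drops to a double bond. On the right you find a ring of five atoms, with the ester group on C7, the methyl group on N1, the carbonyl oxygen on C4 and the nitrophenyl ring on N3.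

Where do the structures come from? The saddle point and the minima on both sides were optimised at B3LYP-D3(BJ)/def2-SVP, and each other level in this case is a single point on those same structures. Two questions are open now. How high is the barrier at each level, and how far apart do the levels put it?

For a start, here the level is B3LYP-D3(BJ)/def2-SVP in the gas phase, energies are told in electronic energy and a barrier is measured from the separated molecules, save where something else is named. The calculation gives this step a barrier of 2.5 kcal/mol at B3LYP-D3(BJ)/def2-SVP in the gas phase, in electronic energy, above the separated molecules. For the whole step you then have a reaction energy of -75.7 kcal/mol at B3LYP-D3(BJ)/def2-SVP in the gas phase, in electronic energy, between the separate, relaxed molecules of the two sides.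

Now keep the structures as they are and go on. The next level gives a barrier of 9.4 kcal/mol at B3LYP/6-31G(d)//B3LYP-D3(BJ)/def2-SVP in the gas phase, in electronic energy, above the separated molecules. The two sides of the reaction stand at a reaction energy of -66.2 kcal/mol at B3LYP/6-31G(d)//B3LYP-D3(BJ)/def2-SVP in the gas phase, in electronic energy, between the separate, relaxed molecules of the two sides. And the shift? From B3LYP-D3(BJ)/def2-SVP to B3LYP/6-31G(d)//B3LYP-D3(BJ)/def2-SVP the barrier, counted from the separated molecules, rises by 6.9 kcal/mol; both barriers are in electronic energy in the gas phase.

What do you get for the saddle point with the structures still unchanged? You get a barrier of 3.5 kcal/mol at M06-2X/6-31G(d)//B3LYP-D3(BJ)/def2-SVP in the gas phase, in electronic energy, above the separated molecules. For the whole step, this single point yields a reaction energy of -83.3 kcal/mol at M06-2X/6-31G(d)//B3LYP-D3(BJ)/def2-SVP in the gas phase, in electronic energy, between the separate, relaxed molecules of the two sides. Set it beside the starting level: from B3LYP-D3(BJ)/def2-SVP to M06-2X/6-31G(d)//B3LYP-D3(BJ)/def2-SVP the barrier, counted from the separated molecules, moves by 1.0 kcal/mol: the two values count as about the same; both barriers are in electronic energy in the gas phase.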